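Bonds to break in `O=[N+]([O-])c1cccc([C@:6]2(C(F)(F)F)[CH2:4][C:7](=O)[O:1]2)c1>>O=[C:7]=[O:1].O=[N+]([O-])c1cccc([C:6](C(F)(F)F)=[CH2:4])c1`: C4-C7 and C6-O1. The ring as drawn has four atoms, O1, C7, C4 and C6. C6 carries the trifluoromethyl group and a benzene ring with a nitro group in the meta position, and C4 is a methylene carbon. C7 is the carbonyl carbon of the ring, joined to O1 and to C4. On the product side C4-C6 rises to a double bond, and O1-C7 rises to a double bond as well, next to the carbonyl oxygen that C7 already has. As drawn, from left to right, this step is a loss of carbon dioxide from a beta-lactone ([2+2] cycloreversion to an alkene).

The saddle point and the minima on both sides were optimised at B3LYP-D3(BJ)/def2-SVP. Five other levels come in as single points on those geometries. How high does the saddle point stand above the reactant at each level? Where do the two sides of the reaction lie relative to each other at each level? And how far is each single-point barrier from the barrier at the optimising level? For these notes, energies are given in electronic energy at B3LYP-D3(BJ)/def2-SVP in the gas phase, unless something else is named, and a barrier is counted from the reactant at its lowest located minimum.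

The reference for the climb is a barrier in electronic energy above the reactant at its lowest located minimum at B3LYP-D3(BJ)/def2-SVP in the gas phase that comes to 39.8 kcal/mol. Keeping the basis set of the optimisation, one single point yields a barrier in electronic energy above the reactant at its lowest located minimum at PBE0-D3(BJ)/def2-SVP//B3LYP-D3(BJ)/def2-SVP in the gas phase that comes to 45.6 kcal/mol. That same basis set carries a second single point, with a barrier in electronic energy above the reactant at its lowest located minimum at ωB97X-D/def2-SVP//B3LYP-D3(BJ)/def2-SVP in the gas phase that comes to 49.5 kcal/mol. A change of basis set alone then leads to a barrier in electronic energy above the reactant at its lowest located minimum at ωB97X-D/6-311+G(d,p)//B3LYP-D3(BJ)/def2-SVP in the gas phase that comes to 46.4 kcal/mol. The remaining pair of levels share a basis set, and the next single point has a barrier in electronic energy above the reactant at its lowest located minimum at ωB97M-V/def2-TZVP//B3LYP-D3(BJ)/def2-SVP in the gas phase that comes to 47.6 kcal/mol. The final one has a barrier in electronic energy above the reactant at its lowest located minimum at M06-2X/def2-TZVP//B3LYP-D3(BJ)/def2-SVP in the gas phase that comes to 48.2 kcal/mol.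

Now the two sides of the equation, carbon dioxide plus the alkene `C=C(c1cccc([N+](=O)[O-])c1)C(F)(F)F` against the reactant. The reference here is a reaction energy of -10.7 kcal/mol in electronic energy between the separate, relaxed molecules of the two sides at B3LYP-D3(BJ)/def2-SVP in the gas phase. In the same order, the next entry is a reaction energy of -3.7 kcal/mol in electronic energy between the separate, relaxed molecules of the two sides at PBE0-D3(BJ)/def2-SVP//B3LYP-D3(BJ)/def2-SVP in the gas phase. Then comes a reaction energy of -6.2 kcal/mol in electronic energy between the separate, relaxed molecules of the two sides at ωB97X-D/def2-SVP//B3LYP-D3(BJ)/def2-SVP in the gas phase. After the change of basis set there is a reaction energy of -11.2 kcal/mol in electronic energy between the separate, relaxed molecules of the two sides at ωB97X-D/6-311+G(d,p)//B3LYP-D3(BJ)/def2-SVP in the gas phase. The pair sharing a basis set starts with a reaction energy of -9.6 kcal/mol in electronic energy between the separate, relaxed molecules of the two sides at ωB97M-V/def2-TZVP//B3LYP-D3(BJ)/def2-SVP in the gas phase. The final entry is a reaction energy of -11.8 kcal/mol in electronic energy between the separate, relaxed molecules of the two sides at M06-2X/def2-TZVP//B3LYP-D3(BJ)/def2-SVP in the gas phase.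

Back to the saddle point, for the distance of each single-point barrier from the reference, level by level. Taking the same order again, set against B3LYP-D3(BJ)/def2-SVP, PBE0-D3(BJ)/def2-SVP//B3LYP-D3(BJ)/def2-SVP raises the barrier, counted from the reactant at its lowest located minimum, by 5.7 kcal/mol, both in electronic energy in the gas phase. Next in line, set against B3LYP-D3(BJ)/def2-SVP, ωB97X-D/def2-SVP//B3LYP-D3(BJ)/def2-SVP raises the barrier, counted from the reactant at its lowest located minimum, by 9.7 kcal/mol, both in electronic energy in the gas phase. Then, for the change of basis set, set against B3LYP-D3(BJ)/def2-SVP, ωB97X-D/6-311+G(d,p)//B3LYP-D3(BJ)/def2-SVP raises the barrier, counted from the reactant at its lowest located minimum, by 6.6 kcal/mol, both in electronic energy in the gas phase. For the pair sharing a basis set, set against B3LYP-D3(BJ)/def2-SVP, ωB97M-V/def2-TZVP//B3LYP-D3(BJ)/def2-SVP raises the barrier, counted from the reactant at its lowest located minimum, by 7.8 kcal/mol, both in electronic energy in the gas phase. And to end, set against B3LYP-D3(BJ)/def2-SVP, M06-2X/def2-TZVP//B3LYP-D3(BJ)/def2-SVP raises the barrier, counted from the reactant at its lowest located minimum, by 8.4 kcal/mol, both in electronic energy in the gas phase.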